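The first thought on seeing the structures goes to the two-carbon bridge: `N#C[C:4]1=[C:9](C#N)[C@@H:2]2[CH2:6][CH2:1][C@H:10]1[CH:7]=[C:3]2c1ncco1>>N#C[c:4]1[c:9](C#N)[cH:2][c:3](-c2ncco2)[cH:7][cH:10]1.[CH2:6]=[CH2:1]`. The step drawn here, read from left to right, is a retro-Diels-Alder loss of an alkene from a bicyclooctadiene to an arene. As drawn, C1 and C6 leave as ethylene, `[CH2:6]=[CH2:1]`, and the carbons C2, C3, C7, C10, C4 and C9 stay behind as the benzene ring of `N#C[c:4]1[cH:10][cH:7][c:3](-c2ncco2)[cH:2][c:9]1C#N`. Two bonds break, C2-C6 and C10-C1, and each joins a bridge carbon to a bridgehead bearing hydrogen. C4 and C9 each carry a cyano group and are joined by a double bond, while C3 carries the oxazolyl ring and is doubly bonded to C7. C3 is also bonded to the bridgehead C2.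

The forecaster reasoned that the oxazolyl ring on C3 would begin to delocalise into the new ring while C2 flattened. It expected this to make C2-C6 marginally longer than C10-C1 at the transition state. The forecaster argued that the gap should stay small with a symmetric leaving fragment and two similar bridgeheads. The forecaster judged that the driving force of ring formation and gas release should keep the transition state from being late. It also reasoned that appreciable stretching would be needed, and it concluded that the saddle point would sit around the middle of the path. The forecaster inferred the barrier from parent bicyclic dienes losing ethylene, and it assumed that the substituents here would lower that figure only modestly.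

The calculation locates a saddle point with a single imaginary frequency of 530i cm-1. The reactant end of the path has C2-C6 at 1.57 Å at the reactant end of the path, and the optimised saddle point carries C2-C6 at 2.08 Å at the transition state. The forecast of 2.23 Å for C2-C6 was 0.15 Å too long, which counts as a hit. The other breaking bond has C10-C1 at 1.57 Å at the reactant end of the path, then C10-C1 at 2.16 Å at the transition state. On this distance, the forecast of 2.18 Å for C10-C1 was 0.02 Å too long, which counts as a hit. C10-C1 at the transition state, 2.16 Å, is longer than C2-C6, 2.08 Å. The forecast that C2-C6 would be the longer of the two does not hold.

The next question is how far the electrons have moved, and here by bond order is meant the Wiberg bond order in the IAO basis, by charge the IAO charge, at B3LYP-D3(BJ)/def2-SVP. The saddle point has a bond order of 0.47 for C2-C6 at the transition state and a bond order of 0.43 for C10-C1. Around the new ring it shows a bond order of 1.46 for C9-C4 and a bond order of 1.56 for C7-C3, and the departing pair of carbons shows a bond order of 1.44 for C1-C6. C2-C6 has made 51% of its change in bond order, and C10-C1 has made 55% of its change in bond order. The two breaking bonds have made 53% of their change in bond order on average. The blind forecast that the transition state would be central holds: the saddle point is central. Along the path the bonds change in one stage.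

The energies remain to be discussed, and for them the level is ωB97M-V/def2-TZVP//B3LYP-D3(BJ)/def2-SVP in the gas phase and the energies are given in free energy (low modes after Grimme, 1 atm), unless something else is named; a barrier is counted from the minimum at the reactant end of the path. Between the two ends of the step the calculation has a -2.6 kcal/mol reaction energy in free energy (low modes after Grimme, 1 atm) between the minima at the two ends of the path at ωB97M-V/def2-TZVP//B3LYP-D3(BJ)/def2-SVP in the gas phase. For the climb itself, the barrier in free energy (low modes after Grimme, 1 atm) above the minimum at the reactant end of the path in the gas phase, always with the saddle point and the minima on both sides as optimised at B3LYP-D3(BJ)/def2-SVP, comes to 27.7 kcal/mol at B3LYP-D3(BJ)/def2-SVP, 25.1 kcal/mol at B3LYP-D3(BJ)/def2-TZVP, 31.9 kcal/mol at PBE0-D3(BJ)/def2-TZVP, 36.5 kcal/mol at ωB97X-D/def2-SVP and 33.6 kcal/mol at ωB97M-V/def2-TZVP. The blind forecast of 36.0 kcal/mol for the barrier in free energy (low modes after Grimme, 1 atm) above the minimum at the reactant end of the path at ωB97M-V/def2-TZVP//B3LYP-D3(BJ)/def2-SVP in the gas phase was 2.4 kcal/mol too high.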